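Which bonds have to be made to get from one side to the other of `N[C:6](O)=[O:4].C[CH:9]=[C:3](O)O>>C[CH:9]1[O:4][C:6](N)(O)[C:3]1(O)O`? There are two. C3-C6 forms, joining the carbon with two hydroxyl groups to the carbon with the amino group, and C9-O4 forms, joining the methyl-bearing carbon to the carbonyl oxygen. Two further bonds change order: C3-C9 drops to a single bond, and C6-O4 drops to a single bond. The product as drawn holds a four-membered ring of C3, C6, O4 and C9.

What has to be known before any barrier can be quoted? A barrier here is always a barrier at some level, and that level has to be named. The saddle point, where the reacting atoms form a ring of four atoms, and the minima on both sides were optimised at B3LYP-D3(BJ)/def2-SVP. Every other level is a single point on those geometries. Two questions stay open. What does each level give for this saddle point, and how far does each number lie from the one at the geometry's own level?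

What follows is electronic energy at B3LYP-D3(BJ)/def2-SVP in the gas phase wherever nothing else is named, with each barrier counted from the separated molecules. The starting number is a barrier in electronic energy above the separated molecules at B3LYP-D3(BJ)/def2-SVP in the gas phase that comes to 63.9 kcal/mol.

Now the other levels, one at a time. Begin with the level that differs from the geometry's own by the dispersion term alone. Its single point brings a barrier in electronic energy above the separated molecules at B3LYP/def2-SVP//B3LYP-D3(BJ)/def2-SVP in the gas phase that comes to 70.3 kcal/mol. Two levels remain, and they use another basis set as well as another method. The calculation for the first of them yields a barrier in electronic energy above the separated molecules at M06-2X/def2-TZVP//B3LYP-D3(BJ)/def2-SVP in the gas phase that comes to 69.1 kcal/mol. For the last, the saddle point stands at a barrier in electronic energy above the separated molecules at ωB97M-V/def2-TZVP//B3LYP-D3(BJ)/def2-SVP in the gas phase that comes to 67.0 kcal/mol.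

What separates each of these from the starting number? Take the dispersion term again. At B3LYP-D3(BJ)/def2-SVP, in electronic energy, the D3(BJ) dispersion term lowers the barrier, counted from the separated molecules, by 6.4 kcal/mol. Then comes the step to the first of the two remaining levels. Going from B3LYP-D3(BJ)/def2-SVP to M06-2X/def2-TZVP//B3LYP-D3(BJ)/def2-SVP, in electronic energy in the gas phase, raises the barrier, counted from the separated molecules, by 5.2 kcal/mol. One level is left to check. Going from B3LYP-D3(BJ)/def2-SVP to ωB97M-V/def2-TZVP//B3LYP-D3(BJ)/def2-SVP, in electronic energy in the gas phase, raises the barrier, counted from the separated molecules, by 3.1 kcal/mol.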